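Which bonds change in `C[N:2]1[C:7](=[O:4])[C:1](=O)[C:6](Cl)=[C:3]1C1CCC1>>C/[N:2]=[C:3](\C1CCC1)[C:6](Cl)=[C:1]=O.[C-:7]#[O+:4]`, and how far is the reaction energy of this step corrected between its two kinds of energy?

Let us begin with the bonds: two have to break, N2-C7 and C7-C1, and every other change is a change of bond order. As drawn, from left to right, this step is a loss of carbon monoxide from a pyrrole-2,3-dione to an imidoylketene.

Take the reactant first. `C[N:2]1[C:7](=[O:4])[C:1](=O)[C:6](Cl)=[C:3]1C1CCC1` is a five-membered ring of one nitrogen and four carbons. N2 carries a methyl group, C3 a cyclobutyl group and C6 a chlorine atom, and C6-C3 is a double bond. C7 is an amide carbonyl carbon bonded to N2, C1 is a ketone carbonyl carbon, and C7-C1 joins the two carbonyl groups. C7 has only these two single bonds and its bond to O4, so once both are broken nothing ties C7 to the rest of the molecule.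

The product side holds two molecules. C7 and O4 make up carbon monoxide, `[C-:7]#[O+:4]`, in which C7-O4 is a triple bond, with a formal negative charge on C7 and a formal positive charge on O4. The other product, `C/[N:2]=[C:3](/[C:6](Cl)=[C:1]=O)C1CCC1`, is an open chain. N2-C3 rises to a double bond, and this is its imine end. C1-C6 rises to a double bond, and this is its ketene end. C6-C3 drops to a single bond between the two ends.

Both reaction energies are differences between the separate, relaxed molecules of the two sides, product side less reactant side; energies, geometries and harmonic frequencies alike come from B3LYP-D3(BJ)/def2-SVP, gas phase; throughout this class one molecule becomes two; each species counts as an ideal gas at 1 atm, 298.15 K. The electronic reaction energy of this step, 48.6 kcal/mol, becomes 31.6 kcal/mol in free energy: the correction amounts to -17.0 kcal/mol. -13.9 kcal/mol is the entropy term by itself: splitting one molecule into two trades vibration for translation and rotation; the remaining -3.1 kcal/mol of the correction comes from zero-point energy and thermal enthalpy. Class aside, over 8,144 computed steps in which one molecule becomes two, none larger than 24 non-hydrogen atoms, the middle one of the corrections is -15.1 kcal/mol; four in five stay between -17.1 kcal/mol and -13.3 kcal/mol; so a step of no known class is estimated by its electronic reaction energy less 15.1 kcal/mol, with 2.0 kcal/mol as the margin. That margin comes from the steps counted, most of which lose a small molecule, and does not hold for every class: many steps that split a molecule take off about 18 kcal/mol. In this one class 226 steps are counted: median correction -16.5 kcal/mol, four fifths of them between -17.0 kcal/mol and -15.8 kcal/mol; the step told here stands at the lower end of that range. With the class known, take 16.5 kcal/mol off a further step's electronic reaction energy to get the one in free energy, with a margin of 0.7 kcal/mol (how far that range reaches from its median); it is the correction's spread that the margin measures: how accurate the reaction energy is at this level is another matter. Here the rule by the count of molecules yields 33.5 kcal/mol and the calculation 31.6 kcal/mol: a gap of 1.9 kcal/mol, inside that rule's margin of 2.0 kcal/mol. The class's rule, worked likewise: 48.6 kcal/mol less 16.5 kcal/mol gives 32.1 kcal/mol, 0.5 kcal/mol from the computed 31.6 kcal/mol, inside the class's margin of 0.7 kcal/mol; the nearer estimate is the class's. This step's electronic reaction energy is better taken from ωB97M-V/def2-TZVP, which on the same geometries gives +39.5 kcal/mol.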